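Let us begin with the bonds that change, drawn out in full: `N/[CH:7]=[C:3](\O)[CH:8](N)[C:6](=O)O>>N[CH:7]([C:6](=O)O)/[C:3](O)=[CH:8]\N`. We have a carboxylic acid group on a saturated carbon that also bears an amino group; beside it stands an enol carbon with its hydroxyl group, doubly bonded to a carbon with a second amino group. The acid group migrates across the enol: C6-C7 forms and C8-C6 breaks, and the reacting atoms make a ring of four atoms at the transition state.

In e, and in the order reactant end of the path, transition state, product end, the labelled atoms bear these IAO charges, at B3LYP-D3(BJ)/def2-SVP: C6 0.53, 0.47, 0.52; C8 -0.05, -0.11, -0.12; C3 0.21, 0.37, 0.15; C7 -0.17, -0.13, -0.07.

C3 is the enol carbon in the middle of our drawing, the one with the hydroxyl group, flanked by C8 and C7. For this atom the calculation finds that C3 is more positive at the transition state than at either end of the path: by 0.16 e than at the reactant end, by 0.22 e than at the product end. Summed without regard to sign, the charge on the labelled atoms is larger at the transition state than at either end of the path.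

The Wiberg bond orders (IAO basis, at B3LYP-D3(BJ)/def2-SVP) of the bonds that change, again at the reactant end of the path, the transition state and the product end: C6-C7 0.02, 0.61, 0.94; C8-C6 0.92, 0.64, 0.02; C8-C3 0.98, 1.05, 1.73; C3-C7 1.75, 1.08, 0.96.

C6 is the carboxyl carbon, the atom that leaves C8 and arrives at C7. For its two bonds, at the transition state C6-C7, which forms, has gone through 64% of its change in bond order, the most among the bonds that form or break, and C8-C6, which breaks, through 31%, the least. A synchronicity of 1 would mean that the bonds that form or break (C6-C7 and C8-C6) have all gone through the same share of their change in bond order at the transition state; it is 0.65, and the bonds that only change their order are not counted in it.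

We come back to C3, the hinge between the two carbons that exchange the acid group. The Wiberg orders of an atom's own changing bonds, summed at the reactant end of the path, then at the transition state, then at the product end: C3 (C8-C3 and C3-C7): 2.73, 2.13, 2.69, with its lowest value at the transition state. Of every 100 labelled carbon and hydrogen atoms, in the steps computed for this set as this one was, that have two or more changing bonds and are more positive at the transition state than at either end of the path, the sum of these bonds' orders is lowest at the transition state, by 0.10 or more against both ends, in 84, neither lowest nor highest by that much in 15, and highest in 1; C3 is one of the 84 with the lowest sum at the transition state.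

For the passage of the carboxyl carbon C6 through the ring of four atoms, we obtain a barrier in electronic energy above the minimum at the reactant end of the path at ωB97M-V/def2-TZVP//B3LYP-D3(BJ)/def2-SVP in the gas phase that comes to 61.9 kcal/mol.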